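Start with the diene `FC(F)(F)/[CH:2]=[CH:5]/[CH:7]=[CH2:3]`. One end, C2, carries the trifluoromethyl group; the other end, C3, is a bare methylene end, and C5 and C7 sit between them. The partner is the aldehyde `Fc1c(F)c(F)c(C[CH:9]=[O:6])c(F)c1F`, whose carbonyl carbon C9 carries a methylene link to a pentafluorophenyl ring and is double-bonded to the oxygen O6.

Two bonds must form and a six-membered ring with one oxygen closes, and the two ends of the diene can meet the carbonyl in two ways. Drawn one way, `FC(F)(F)/[CH:2]=[CH:5]/[CH:7]=[CH2:3].Fc1c(F)c(F)c(C[CH:9]=[O:6])c(F)c1F>>Fc1c(F)c(F)c(C[C@H:9]2[CH2:3][CH:7]=[CH:5][C@@H:2](C(F)(F)F)[O:6]2)c(F)c1F`, C3-C9 forms and C2-O6 forms: these are the meta paths. Drawn the other way, `FC(F)(F)/[CH:2]=[CH:5]/[CH:7]=[CH2:3].Fc1c(F)c(F)c(C[CH:9]=[O:6])c(F)c1F>>Fc1c(F)c(F)c(C[C@@H:9]2[C@H:2](C(F)(F)F)[CH:5]=[CH:7][CH2:3][O:6]2)c(F)c1F`, C2-C9 forms and C3-O6 forms: these are the ortho paths. In every case C9-O6 drops to a single bond, C3-C7 and C5-C2 drop to single bonds, and C5-C7 rises to a double bond. Each way comes in an endo and an exo form with the same bonds made, which gives four paths: endo meta, exo meta, endo ortho and exo ortho.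

The forecaster reasoned that the trifluoromethyl group would pull electron density out of C2. It reasoned that the open end C3 should keep its frontier density and should take the bond to C9. The forecaster expected that bonding C9 and its benzyl group right beside the trifluoromethyl group would raise the barrier. The forecaster judged that both meta paths would lie below both ortho paths. The forecaster argued that the endo meta path should lie slightly below the exo meta path because the pentafluorophenyl ring would gain contact over the diene. Within the ortho pair the order should invert. The forecaster thought that the endo orientation would force the benzyl group and the trifluoromethyl group into close contact, and that the exo orientation would relieve it. The forecaster expected that the endo ortho path would have the highest barrier of all.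

Unless something else is named, an energy here is an electronic energy at ωB97M-V/def2-TZVP on geometries from B3LYP-D3(BJ)/def2-SVP in the gas phase and a barrier is counted from the separated molecules. On the four barriers, the blind forecast that the barriers would rise in the order the endo meta path, the exo meta path, the exo ortho path and the endo ortho path does not hold: in rising order of the barrier in electronic energy above the separated molecules at ωB97M-V/def2-TZVP//B3LYP-D3(BJ)/def2-SVP in the gas phase: the endo ortho path, 23.2 kcal/mol; the endo meta path, 25.2 kcal/mol; the exo ortho path, 26.6 kcal/mol, and the exo meta path, 26.7 kcal/mol, about the same.

Now the transition states. Each holds a ring of six reacting atoms, endo or exo as named. The meta paths have their new bonds at lengths of 2.03 Å for C3-C9 and 2.03 Å for C2-O6 at the transition state of the endo meta path and lengths of 2.06 Å for C3-C9 and 2.00 Å for C2-O6 at the transition state of the exo meta path. The ortho paths show lengths of 2.10 Å for C2-C9 and 1.95 Å for C3-O6 at the transition state of the endo ortho path and lengths of 2.21 Å for C2-C9 and 1.91 Å for C3-O6 at the transition state of the exo ortho path.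

The bond orders are of Wiberg's kind, in the IAO basis, at B3LYP-D3(BJ)/def2-SVP. Bond by bond, C3-C9 has made 49% of its change in bond order at the transition state of the endo meta path, and C2-O6 has made 36% of its change in bond order. Turning to the exo meta path, C3-C9 has made 47% of its change in bond order at the transition state of the exo meta path, and C2-O6 has made 38% of its change in bond order. On the ortho side, C2-C9 has made 46% of its change in bond order at the transition state of the endo ortho path, and C3-O6 has made 43% of its change in bond order. For the remaining path, C2-C9 has made 40% of its change in bond order at the transition state of the exo ortho path, and C3-O6 has made 45% of its change in bond order. C3-O6 and C2-C9 are about equally far along at the transition state of the exo ortho path. The transition state is central in all four paths.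

Back to the two endo paths: the barrier in electronic energy above the separated molecules at ωB97M-V/def2-TZVP//B3LYP-D3(BJ)/def2-SVP in the gas phase of the endo meta path lies 2.0 kcal/mol above that of the endo ortho path. Of these two, the endo ortho path is favoured over the endo meta path, of the paths computed. For the two ortho paths, the barrier in electronic energy above the separated molecules at ωB97M-V/def2-TZVP//B3LYP-D3(BJ)/def2-SVP in the gas phase of the endo ortho path lies 3.4 kcal/mol below that of the exo ortho path. Across all four comes a range of 3.5 kcal/mol between the lowest and the highest value of the barrier in electronic energy above the separated molecules at ωB97M-V/def2-TZVP//B3LYP-D3(BJ)/def2-SVP in the gas phase in the series.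

For the products themselves, in rising order of the reaction energy in electronic energy between the separate, relaxed molecules of the two sides at ωB97M-V/def2-TZVP//B3LYP-D3(BJ)/def2-SVP in the gas phase: the exo meta path, -30.1 kcal/mol, and the endo meta path, -29.3 kcal/mol, about the same; the exo ortho path, -27.7 kcal/mol, and the endo ortho path, -27.3 kcal/mol, about the same.

The calculation also gives a second set of barriers from the geometry step itself, with a 15.8 kcal/mol barrier in electronic energy above the separated molecules at B3LYP-D3(BJ)/def2-SVP in the gas phase on the endo ortho path and a 17.6 kcal/mol barrier in electronic energy above the separated molecules at B3LYP-D3(BJ)/def2-SVP in the gas phase on the endo meta path. The exo paths come to an 18.9 kcal/mol barrier in electronic energy above the separated molecules at B3LYP-D3(BJ)/def2-SVP in the gas phase on the exo ortho path and a 19.6 kcal/mol barrier in electronic energy above the separated molecules at B3LYP-D3(BJ)/def2-SVP in the gas phase on the exo meta path.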